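Question: for the cycloaddition `C/[CH:4]=[CH:1]/[CH:8]=[CH2:5].O=C1OC[CH:3]=[CH:2]1>>C[C@H:4]1[CH:1]=[CH:8][CH2:5][C@H:2]2C(=O)OC[C@@H:3]12`, how high is the barrier, how long are the two forming bonds at the transition state, and where on the way from reactants to product does that transition state lie?

The forecaster thought at once of a ring closure in which both new bonds are made in the same step. The structures as drawn say what has to happen. C5 and C4 are the two ends of a four-carbon chain of alternating double and single bonds, and C4 carries a methyl group. C2 and C3 are the two carbons of the double bond inside a five-membered lactone ring, with C2 next to the carbonyl carbon and C3 next to the ring methylene group. C5-C2 forms and C4-C3 forms. C8-C1 rises to a double bond. C5-C8, C1-C4 and C2-C3 each drop to a single bond. The product is a cyclohexene that shares the C2-C3 edge with the lactone.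

On the barrier, the forecaster reasoned that one ester carbonyl on the lactone's double bond would help only weakly. It thought that tying this carbonyl into a ring should make the alkene a less willing partner than an open-chain ester. The methyl group on C4 was expected to speed the reaction somewhat, but the forecaster judged that its place on a bond-forming carbon would take part of that help back. The barrier should therefore come out somewhat under that of an unsubstituted parent pair.

On the two lengths, the forecaster pictured two effects pulling against each other. It reasoned that C2 would take up arriving electron density poorly, so that C5-C2 should tend to stay long. It also argued that the methyl group on C4 should hold back C4-C3. The forecaster judged the electronic effect of an ester to be weak, so it expected two nearby lengths with C4-C3 the longer. On position, the forecaster assumed bond orders about midway and a chain only partly reshaped, so the transition state should be central.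

Now the calculation. To fix the names, partner A is `[CH2:5]=[CH:8]/[CH:1]=[CH:4]/C`, which bears C1, C4, C5 and C8, and partner B is `O=C1[CH:2]=[CH:3]CO1`, which bears C2 and C3. In the optimised saddle point the reacting atoms form a ring of six atoms, in the endo arrangement, and the path runs in one stage. Geometry comes before energy. The bond to the carbon beside the carbonyl group appears as C5-C2 at 2.29 Å at the transition state. The forecast of 2.23 Å for C5-C2 is 0.06 Å shorter than the calculated value and counts as a hit. The other new bond, at the methyl-bearing carbon, has C4-C3 at 2.20 Å. As to this second length, the forecast of 2.27 Å for C4-C3 is 0.07 Å longer than the calculated value and counts as a hit. The guess that C4-C3 would be the longer of the two forming bonds does not hold, however: it is the shorter. Both end alike, with C5-C2 at 1.55 Å at the product end of the path and C4-C3 at 1.55 Å.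

The energy is the next question, and it needs a convention: barriers are counted from the separated molecules; unless something else is named they are given in electronic energy, in the gas phase, at ωB97M-V/def2-TZVP//B3LYP-D3(BJ)/def2-SVP. The cost of reaching the saddle point can be split between the two molecules. Reshaping the chain takes 20.0 kcal/mol of electronic energy to distort partner A into its transition-state shape at B3LYP-D3(BJ)/def2-SVP in the gas phase. Reshaping the lactone takes 11.0 kcal/mol of electronic energy to distort partner B into its transition-state shape at B3LYP-D3(BJ)/def2-SVP in the gas phase. Against these stands an electronic interaction energy of -17.5 kcal/mol between the two distorted partners at the transition state at B3LYP-D3(BJ)/def2-SVP in the gas phase. The climb itself depends on the functional and basis chosen for the energy: the barrier in electronic energy above the separated molecules in the gas phase, always with the saddle point and the minima on both sides as optimised at B3LYP-D3(BJ)/def2-SVP, comes to 13.4 kcal/mol at B3LYP-D3(BJ)/def2-SVP, 13.3 kcal/mol at B3LYP-D3(BJ)/6-31G(d), 16.8 kcal/mol at M06-2X/6-311+G(d,p), 17.1 kcal/mol at ωB97X-D/def2-SVP and 19.9 kcal/mol at ωB97M-V/def2-TZVP. The blind forecast of 20.5 kcal/mol for the barrier in electronic energy above the separated molecules at ωB97M-V/def2-TZVP//B3LYP-D3(BJ)/def2-SVP in the gas phase lies 0.6 kcal/mol over the calculated value and counts as a hit. Beyond the saddle point the ring closure ends with a reaction energy in electronic energy between the separate, relaxed molecules of the two sides at ωB97M-V/def2-TZVP//B3LYP-D3(BJ)/def2-SVP in the gas phase that comes to -40.3 kcal/mol.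

What remains is how far the bonding has come at the saddle point, and for this a definition is required: by bond order is meant the Wiberg bond order in the IAO basis, by charge the IAO charge, at B3LYP-D3(BJ)/def2-SVP. The new bonds show a C5-C2 bond order of 0.31 at the transition state and a C4-C3 bond order of 0.38. The bond at the middle of the chain has a C8-C1 bond order of 1.38, and the lactone's alkene bond has a C2-C3 bond order of 1.46. Expressed as progress, the two forming bonds have made 35% of their change in bond order on average. Regarding the place of the saddle point on the path, the blind forecast that the transition state would be central does not hold: the transition state is early.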